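The forecaster thought first of an acyl group handed from one nitrogen to the other as a small ring opens. The structures themselves are quickly read. The reactant `C[C:8]1([NH:6]C)C[C:1](=O)[NH:7]1` is a four-membered ring in which the carbonyl carbon C1 is bonded to the ring nitrogen N7, and N7 is bonded to the ring carbon C8. C8 bears a methyl group and the methylamino nitrogen N6, which stands outside the ring. The product `[H]/[N:7]=[C:8](\C)C[C:1](=O)[NH:6]C` is an open chain. Between the two pictures, N6-C8 breaks, C1-N7 breaks, and N6-C1 forms, while C8-N7 rises to a double bond. The four reacting atoms make a ring of four at the saddle point.

The forecaster reasoned that N6 would have to bridge C8 and C1 while both breaking bonds were partly intact. It pictured a cage of small rings sharing atoms, with compressed angles at the nitrogen and at the quaternary carbon. The forecaster argued that the carbonyl oxygen could take up electron density as N6 adds, and that the lone pair on N7 could help push out the bond from C8 to N6. In the forecaster's view neither help would remove the geometric penalty, so it expected a high barrier. The forming bond N6-C1 was expected to be still long, and the breaking bond N6-C8 was expected to be stretched only to a limited degree. From this the forecaster concluded that the transition state should be central in its bonding.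

The geometry comes before the energies. The calculation gives, for the three bonds that form or break, N6-C8 at 1.63 Å and C1-N7 at 2.06 Å and N6-C1 at 1.73 Å at the transition state. Among the two bonds at the carbonyl carbon, N6-C1 at the transition state, 1.73 Å, is shorter than C1-N7, 2.06 Å. Among the two breaking bonds, C1-N7 at the transition state, 2.06 Å, is longer than N6-C8, 1.63 Å.

Lengths alone do not say what share of its change a bond has made, and for that bond orders are needed; the charges are IAO charges and the bond orders are of Wiberg's kind, in the IAO basis, at B3LYP-D3(BJ)/def2-SVP on the data set's geometries. For the two breaking bonds the calculation gives an N6-C8 bond order of 0.73 at the transition state and a C1-N7 bond order of 0.40. The bond that forms shows an N6-C1 bond order of 0.60, and the bond between the ring nitrogen and the quaternary carbon shows a C8-N7 bond order of 1.18. Expressed as shares of the change between reactant and product, N6-C8 stands at 27% of its change in bond order, and C1-N7 stands at 67% of its change in bond order. For the new bond, N6-C1 stands at 49% of its change in bond order. The calculation states the relation of the two breaking bonds directly: at the transition state, C1-N7 is further along than N6-C8. As an average, the three forming and breaking bonds have made 48% of their change in bond order on average at the transition state. The charges the calculation gives on the two nitrogens are a charge of -0.63 e on N7 and a charge of -0.26 e on N6.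

The remaining question is how high this saddle point lies, and a convention has to be fixed for it: unless something else is named, an energy here is an electronic energy at B3LYP-D3/TZVP in the gas phase, and a barrier is counted from the reactant as the data set optimised it on its own. The RGD1 data set reports no path followed from this saddle point at a DFT level; it assigned the saddle point to this reaction with a trained classifier; the energies, at B3LYP-D3/TZVP, are the set's own, and the bond orders and charges are ours, at B3LYP-D3(BJ)/def2-SVP on the set's geometries. The data set lists this step in the opposite direction: the side told here as the reactant is the one that it lists as the product, and the barrier told here is counted from the data set's own energies of the saddle point and of that side. For the ring opening the calculation gives a barrier of 62.1 kcal/mol in electronic energy at B3LYP-D3/TZVP in the gas phase (above the reactant as the data set optimised it on its own). Reactant and product are set against each other by a reaction energy in electronic energy at B3LYP-D3/TZVP in the gas phase (between the molecules of the two sides, each as the data set optimised it on its own) that comes to -13.5 kcal/mol. For the back reaction the calculation gives a 75.6 kcal/mol reverse barrier in electronic energy at B3LYP-D3/TZVP in the gas phase (above the product as the data set optimised it on its own).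

The verdicts can now be given item by item. On the character of the saddle point: the blind forecast that the transition state would be central holds: the transition state is central. On the breaking bond at the quaternary carbon: the blind forecast of 1.95 Å for N6-C8 at the transition state came out 0.32 Å too long. On the new bond to the carbonyl carbon: the forecast of 2.00 Å for N6-C1 came out 0.27 Å too long. On the height of the saddle point: the blind forecast of 40.0 kcal/mol for the barrier in electronic energy at B3LYP-D3/TZVP in the gas phase (above the reactant as the data set optimised it on its own) came out 22.1 kcal/mol too low.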